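`Br[C:1]#[N+:7][O-:3].C1C[C:5](=[O:9])C1>>Br[C:1]1=[N:7][O:3][C:5]2(CCC2)[O:9]1`

`[CH:1]#[N+:7][O-:3].C1C[C:5](=[O:9])C1>>C1C[C:5]2(C1)[O:3][N:7]=[CH:1][O:9]2`

The two reactions shown share their class: either one, taken from left to right as drawn, is a 1,3-dipolar cycloaddition of a nitrile oxide to a carbonyl group.

One group separates these two reactions: the bromo member has a bromine atom on C1 where the hydrogen member has a hydrogen atom. On the left-hand side of each stand two molecules: a nitrile oxide, with C1 triple-bonded to N7, N7 carrying the positive charge and O3 the negative one, and a four-membered ring ketone, with C5 double-bonded to O9. On the right-hand side stands one molecule, in which a five-membered ring of C1, N7, O3, C5 and O9 shares C5 with the four-membered ring. Two bonds are new there: C1-O9 forms and O3-C5 forms. C1-N7 drops to a double bond, O9-C5 drops to a single bond, and the formal charges on N7 and O3 are gone. The changed group sits directly on C1 on both sides, an atom whose bonds change.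

For both members the reaction energy is taken between the separate, relaxed molecules of the two sides, right-hand side less left-hand side; reactants and products keep the structures optimised at B3LYP-D3(BJ)/def2-SVP, at whichever level their energy is computed; what is compared throughout is the electronic reaction energy in the gas phase; two reaction energies within 1.0 kcal/mol of each other are too close to call; otherwise the more negative one is named as the lower.

The bromo member has a reaction energy of -35.0 kcal/mol at B3LYP-D3(BJ)/def2-SVP, the hydrogen member one of -30.9 kcal/mol: a difference of 4.1 kcal/mol, and the bromo member lies lower.

Taken at ωB97M-V/def2-TZVP, the reaction energy is -43.3 kcal/mol in the bromo member's case and -37.4 kcal/mol in the hydrogen member's: the bromo member is lower in reaction energy by 5.9 kcal/mol.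

The difference, the hydrogen member's reaction energy less the bromo member's, is what a formal exchange would cost or give: the hydrogen member's reaction forwards together with the bromo member's backwards.

On going from B3LYP-D3(BJ)/def2-SVP to ωB97M-V/def2-TZVP the reaction energy of the bromo member shifts by -8.3 kcal/mol, the one of the hydrogen member by -6.5 kcal/mol; the difference was +4.1 kcal/mol and becomes +5.9 kcal/mol: a change of 1.8 kcal/mol.

Within the class (42 counted pairs from 42 reactions), this change of level shifts a reaction energy by 7.8 kcal/mol and the difference within a pair by 1.2 kcal/mol, median sizes; in eight pairs out of ten the difference changes by at most 1.5 kcal/mol; for the 40 pairs that can be ranked at B3LYP-D3(BJ)/def2-SVP, the ranking at ωB97M-V/def2-TZVP is the same in 39, reversed in none and too close to call in 1; that count includes this pair.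

If the pair is a new one of this class, the difference at B3LYP-D3(BJ)/def2-SVP is kept as the estimate at ωB97M-V/def2-TZVP, with 1.5 kcal/mol either way covering eight cases out of ten; in 39 of the 40 ranked pairs the lower member stays the same; single reaction energies are shifted at least twice as much, 7.8 kcal/mol against 1.2 kcal/mol in the median; whether either level is right in itself, these counts do not say.

This pair: a change of 1.8 kcal/mol in the difference, outside the 1.5 kcal/mol that covers eight pairs in ten; the ranking is the same both times: the bromo member lies lower at B3LYP-D3(BJ)/def2-SVP and at ωB97M-V/def2-TZVP.

How often such an estimate holds was counted on some computed cases of the class; for further cases it may hold less often.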